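Note to self, so I can rebuild this step from the drawing alone. Start at the reactant end of the path, before any bond has started to change: two separate molecules, with nothing joining them yet. Written out with its atom labels, the step is `Fc1cc(F)cc([C:1]([CH:8]=[C:6]=[O:4])=[O:7])c1.C[C:9]#[CH:5]>>C[c:9]1[o:7][c:1](-c2cc(F)cc(F)c2)[cH:8][c:6](=[O:4])[cH:5]1`. The step drawn here, read from left to right, is a [4+2] cycloaddition of an alpha-oxoketene with an alkyne to a 4H-pyran-4-one.

Walk along the ketene partner from its aryl end. A phenyl ring carries two fluorine atoms, both meta to the ring carbon that holds the chain, and that ring carbon is bonded to C1. C1 is a ketone carbon, doubly bonded to O7, and its other neighbour is C8. C8 bears one hydrogen and is doubly bonded to C6. C6 is the ketene carbon, with a double bond to C8 on one side and a double bond to O4 on the other. That gives four atoms in a row, O7, C1, C8 and C6, with O7 and C6 at the two ends.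

The other partner is the alkyne, three carbons in all. C9 and C5 share the triple bond. C9 bears the methyl group, and C5 bears one hydrogen, so it is the terminal alkyne carbon.

Two bonds form, each joining one partner to the other, and no bond breaks. O7-C9 forms, linking the ketone oxygen to the methyl-bearing alkyne carbon. C6-C5 forms, linking the ketene carbon to the hydrogen-bearing alkyne carbon. Reading round from O7 gives C1, C8, C6, C5, C9 and back to O7. The product thus holds one new ring of six atoms.

Written with localised bonds, the rest of that ring falls into place. O7-C1 drops to a single bond. C1-C8 rises to a double bond. C8-C6 drops to a single bond. C9-C5 ends as a double bond inside the ring.

Now the groups at the product end. O7 is the ring oxygen, flanked by C1 with the difluorophenyl group and C9 with the methyl group. C8 and C5 each keep their one hydrogen. C6 stands across the ring from O7 and carries O4 as the ring carbonyl.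

How far a bond has come means the share that it has made of its change in Wiberg bond order between the path's two ends; energies are electronic, at B3LYP-D3(BJ)/def2-SVP, in the gas phase, counted from the complex of the two partners. The barrier comes to 17.2 kcal/mol, the reaction energy to -58.2 kcal/mol. The saddle point in numbers: O7-C9 2.37 Å (bond order 0.11) and C6-C5 1.96 Å (bond order 0.41). There the two forming bonds have come 24% of their way on the mean; in its class, 102 steps computed alike, the median is 24% and eight of ten lie between 15% and 27%: this step lies inside that span. Halved at the median of their reaction energies, -58.8 kcal/mol, these steps show a median of 21% at the saddle points of the more downhill half and of 26% in the other half: in this class the bonds have come less far at the saddle points of the more downhill steps; this step is of the less downhill half. Three classes, computed alike and ordered by their median reaction energies, each with that median and, behind it, the median of how far the bonds have come at its saddle points: this step's class, 102 steps: -58.8 kcal/mol, 24%; a 1,3-dipolar cycloaddition of a nitrone to an alkene, 397 steps: -20.2 kcal/mol, 39%; a ring opening of an aziridine to an azomethine ylide, 51 steps: -1.2 kcal/mol, 58%. Over the steps of this step's class the bond in O7-C9's place is the further along at the saddle point in 0 of every 100, the one in C6-C5's place in 81; in 19 the two are level or no call can be made; in this step C6-C5 is the further along. A next step of this step's class has 9 points to allow for around the class's median: eight of ten or more of its steps keep within that; less far the more downhill that next step is. At the more reliable ωB97M-V/def2-TZVP the median reaction energy for the ring opening of an aziridine to an azomethine ylide would be about +7 kcal/mol in place of -1.2 kcal/mol, so over half of the steps counted for it are uphill, not downhill.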